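`COC(=O)OC[C:4]#[CH:3].C[S:6][OH:1]`

Which of the bonds C3-H1, C4-S6 and O1-H1 have to be made, and which broken, in `COC(=O)OC[C:4]#[CH:3].C[S:6][OH:1]>>COC(=O)OC[C:4](=[CH2:3])[S@@:6](C)=[O:1]`?

The step drawn here, read from left to right, is a syn addition of a sulfenic acid to an alkyne over five centres, giving the vinyl sulfoxide.

Which molecules stand on each side? On the left stands methyl propargyl carbonate, `[CH:3]#[C:4]COC(=O)OC`, a terminal alkyne with a triple bond between C3 and C4. Its partner is methanesulfenic acid, `C[S:6][OH:1]`, in which the hydroxyl group is made up of O1 and H1, with O1 joined to the sulfur atom S6. On the right stands one molecule, the vinyl sulfoxide `C=C(COC(=O)OC)[S@@](C)=O`.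

Which bonds are new, and which are gone? C3-H1 forms and C4-S6 forms, while O1-H1 breaks. H1 ends on the carbon atom C3 and S6 ends on C4. Between C3 and C4 the drawing has a double bond on the right. The sulfur-oxygen bond is drawn single in the acid and double in the sulfoxide.

What sits at the reacting atoms? C3 is the unsubstituted end of the alkyne: it carries one hydrogen on the left and, with the former H1, two on the right, as a terminal methylene group. C4 is the substituted end, carrying the methylene arm that leads to the carbonate oxygen. S6 carries a methyl group, and in the product it is a stereocentre, drawn with one defined configuration.

Both reaction energies are taken between the separate, relaxed molecules of the two sides, the reactant side's energy being taken off the product side's; energies, geometries and harmonic frequencies alike come from B3LYP-D3(BJ)/def2-SVP, gas phase; the class is one in which two molecules become one. This step's reaction energy: -30.1 kcal/mol in electronic energy, -27.2 kcal/mol with zero-point energy; the correction is +2.9 kcal/mol. Every vibration keeps some energy even at absolute zero, its zero-point energy; one molecule made from two has more vibrations than the two had together. Leaving the class aside and counting all 22,029 computed steps in which two molecules become one, none larger than 28 non-hydrogen atoms, the correction has a median of +4.5 kcal/mol, and four in five lie between +3.4 kcal/mol and +5.6 kcal/mol; without a class to go by, the estimate is the electronic reaction energy plus 4.5 kcal/mol, give or take 1.1 kcal/mol. That margin comes from the classes counted, most of them cycloadditions, and holds less often outside them. Narrowed to this class (289 counted steps) the median correction is +2.9 kcal/mol and four in five fall between +2.7 kcal/mol and +3.1 kcal/mol; this step lies inside that range. With the class known, add 2.9 kcal/mol to a further step's electronic reaction energy to get the one with zero-point energy, with a margin of 0.2 kcal/mol, as far as that range reaches from the median; what the margin covers is the correction's spread, not the error of a reaction energy. For this step the coarser estimate is -25.6 kcal/mol, the computed value -27.2 kcal/mol: 1.6 kcal/mol away, outside the coarser rule's margin of 1.1 kcal/mol. The class's rule on this step: -30.1 kcal/mol plus 2.9 kcal/mol gives -27.2 kcal/mol, which is the computed value to the tenth; on this step the class's rule is the closer of the two.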